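What is the barrier of the step `C/[N:5]=[CH:6]\C.N#[C:2][NH:8]N>>C[N:5]([C:2]#N)[CH:6](C)[NH:8]N` in two calculations on one set of geometries, where does it stand among its like, and what does that say for a next step of its class?

In the imine `C/[CH:6]=[N:5]\C`, C6 carries a methyl group and a hydrogen, and a double bond joins it to N5, which carries a methyl group. The other reactant, `N#[C:2][NH:8]N`, is a hydrazine with a cyano group on one nitrogen. That nitrogen is N8, which also carries a hydrogen and an amino group. C2 is the carbon of the cyano group, triply bonded to a nitrogen that bears no label. Steps of two public data sets, computed anew, with the same pattern of forming, breaking and order-changing bonds between the same elements make up its class.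

Two bonds form in this step: C6-N8 and N5-C2. One bond breaks: N8-C2. C6-N5 drops to a single bond. The reacting nitrogen of the hydrazine is therefore N8, the one that bears the cyano group, and the amino group on N8 is a bystander in the list of bonds that change. The carbon-nitrogen triple bond of the cyano group stands on both sides as drawn, and no hydrogen changes place. Read around in order, the reacting atoms run C6, N8, C2, N5 and back to C6, and at the saddle point they form a ring of four atoms.

The product `C[CH:6]([NH:8]N)[N:5](C)[C:2]#N` has two new bonds. N5 now bears the cyano group, its methyl group and C6; C6 now bears N8 and N5 beside its methyl group and hydrogen; N8 now bears C6 beside its hydrogen and amino group.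

Barriers from the separated molecules, in electronic energy, in the gas phase, on geometries optimised at B3LYP-D3(BJ)/def2-SVP. This step's barrier is 47.8 kcal/mol at M06-2X/def2-TZVP and 47.0 kcal/mol at ωB97M-V/def2-TZVP: it moves by -0.8 kcal/mol. Eight of ten of the 106 steps of its class computed alike show a move between -1.7 kcal/mol and 0.0 kcal/mol, with a median of -0.8 kcal/mol: this step lies inside that span. What to allow for on a next step of this class computed alike: 0.9 kcal/mol around the barrier at M06-2X/def2-TZVP with the class's median added, as in eight of ten or more of these steps. For this step the sum is 47.0 kcal/mol and the barrier at ωB97M-V/def2-TZVP 47.0 kcal/mol: 0.0 kcal/mol apart, within the allowance; without the median added the miss is 0.8 kcal/mol; this step is itself among the 106 steps counted.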